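Which groups sit at the reacting atoms of `C[C:4](=[CH2:2])[C:7](C(F)(F)F)=[N+:6]=[N-:1]>>C[C:4]1=[C:7](C(F)(F)F)[N:6]=[N:1][CH2:2]1`? C7 carries the trifluoromethyl group and the diazo group, in which N6 bears the formal plus charge and N1, at the end of the chain, the formal minus charge. C4, next to C7, carries a methyl group and is double-bonded to C2, a methylene end.

As drawn, from left to right, this step is a 1,5-electrocyclisation of a vinyldiazo compound to a 3H-pyrazole.

Which atoms become bonded? The open chain runs C2, C4, C7, N6, N1, and its two ends meet: the C2-N1 bond forms, between the methylene carbon and the terminal nitrogen. The product holds a five-membered ring with two nitrogen atoms side by side.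

What becomes of the bonds along the chain? C2-C4 drops to a single bond, and C4-C7 rises to a double bond. The carbon-nitrogen double bond at C7 drops to a single bond. In the ring, C2 is a methylene group between C4 and N1, the methyl-bearing C4 and the trifluoromethyl-bearing C7 are the two ends of the carbon-carbon double bond, and the nitrogen atoms bear no formal charge.

Electronic energies in the gas phase, barriers from the reactant at its lowest located minimum; both levels on geometries from B3LYP-D3(BJ)/def2-SVP.

+1.0 kcal/mol: by so much this step's barrier moves from B3LYP-D3(BJ)/def2-SVP, 25.4 kcal/mol, to ωB97M-V/def2-TZVP, 26.4 kcal/mol. That move has a median of +0.7 kcal/mol in its class (65 steps computed alike) and runs from -0.4 kcal/mol to +1.1 kcal/mol in eight of ten: this step lies inside that span. The class's median move, +0.7 kcal/mol, is smaller than the allowance, so it is the allowance that counts; what carries over to a next step computed alike is the barrier at B3LYP-D3(BJ)/def2-SVP plus the class's median, with an allowance of 1.1 kcal/mol, as an estimate of the barrier at ωB97M-V/def2-TZVP: of the steps counted, eight of ten or more bear that out. This step itself: 25.4 kcal/mol at B3LYP-D3(BJ)/def2-SVP against 26.4 kcal/mol at ωB97M-V/def2-TZVP, 1.0 kcal/mol apart; with the median added 26.1 kcal/mol, 0.3 kcal/mol apart: within the allowance. The 65 steps counted include this step.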